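`C[N:4](C)Cc1cccc(F)c1.[CH3:5][F:3]`

You are looking at what the forecaster saw, and its first thought went to the fluorine F3: `C[N:4](C)Cc1cccc(F)c1.[CH3:5][F:3]>>C[N+:4](C)(Cc1cccc(F)c1)[CH3:5].[F-:3]`. Read the drawing with me. On the left stand two neutral molecules. N4 carries two methyl groups and a benzyl group, and the ring of that benzyl group bears a fluorine of its own. C5 is a methyl carbon with F3 attached. On the right N4 has four carbon neighbours and a formal positive charge, and F3 stands alone as fluoride with a formal negative charge. What has to change? N4-C5 forms and C5-F3 breaks.

The step drawn here, read from left to right, is a Menshutkin reaction (an amine with an alkyl halide). Partner A is `C[N:4](C)Cc1cccc(F)c1`, which bears N4, and partner B is `[CH3:5][F:3]`, which bears F3 and C5.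

Now follow the reasoning from the structures alone. The forecaster reasoned that fluoride would be a very poor leaving group, because the carbon-fluorine bond would be strong and short. It judged that the ring fluorine would reach the nitrogen only weakly. It thought the nitrogen would remain a reasonable nucleophile. And the barrier? The forecaster argued that the difficulty of breaking the carbon-fluorine bond would set its height. Where on the path should the transition state lie? The forecaster reasoned that ions forming from neutral partners and a reluctant fluoride would push it toward the product side. It pictured the carbon-fluorine bond stretched well beyond its starting length. It expected the new nitrogen-carbon bond to be fairly short already. The forecaster concluded that the transition state would be late.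

Keep those thoughts in mind as you turn to the calculation. What does the transition state look like? The optimised structure has a single imaginary frequency of 590i cm-1 and an angle N4-C5-F3 of 180° at the transition state. Along the path the bonds change in one stage.

Now take the bond that breaks. The path opens with a C5-F3 distance of 1.41 Å at the reactant end of the path, and the transition state carries a C5-F3 distance of 1.83 Å at the transition state. The forecast of 1.90 Å for C5-F3 was 0.07 Å too long, which counts as a hit.

Turn to the bond that forms. The path ends with an N4-C5 distance of 1.50 Å at the product end of the path, and the transition state carries an N4-C5 distance of 2.04 Å at the transition state. The forecast of 1.95 Å for N4-C5 was 0.09 Å too short, which counts as a hit.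

How high is the climb, then? One convention comes first: barriers are counted from the complex of the two partners; the geometries were optimised in that medium too; unless something else is named they are given in electronic energy, in a conductor-like polarizable continuum model of acetonitrile, at ωB97M-V/def2-TZVP//B3LYP-D3(BJ)/ma-def2-SVP (with p functions on hydrogen). Here the barrier comes out as a 22.0 kcal/mol barrier in electronic energy above the complex of the two partners at ωB97M-V/def2-TZVP//B3LYP-D3(BJ)/ma-def2-SVP (with p functions on hydrogen) in a conductor-like polarizable continuum model of acetonitrile. The blind forecast of 31.0 kcal/mol for the barrier in electronic energy above the complex of the two partners at ωB97M-V/def2-TZVP//B3LYP-D3(BJ)/ma-def2-SVP (with p functions on hydrogen) in a conductor-like polarizable continuum model of acetonitrile was 9.0 kcal/mol too high.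

And where does the path end? Next comes a reaction energy in electronic energy between the minima at the two ends of the path at ωB97M-V/def2-TZVP//B3LYP-D3(BJ)/ma-def2-SVP (with p functions on hydrogen) in a conductor-like polarizable continuum model of acetonitrile that comes to -6.7 kcal/mol.

Which partner carries the cost of reaching the shape of the transition state? The electronic distortion energy of partner B at B3LYP-D3(BJ)/ma-def2-SVP (with p functions on hydrogen) in a conductor-like polarizable continuum model of acetonitrile, 30.8 kcal/mol, is larger than that of partner A, 0.4 kcal/mol. Set beside that cost stands an electronic interaction energy of -16.8 kcal/mol between the two distorted partners at the transition state at B3LYP-D3(BJ)/ma-def2-SVP (with p functions on hydrogen) in a conductor-like polarizable continuum model of acetonitrile. And what about the frontier orbitals? The gap from the HOMO of partner B to the LUMO of partner A at B3LYP-D3(BJ)/ma-def2-SVP (with p functions on hydrogen), 8.9 eV, is larger than the gap from the HOMO of partner A to the LUMO of partner B at B3LYP-D3(BJ)/ma-def2-SVP (with p functions on hydrogen), 6.4 eV.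

Where does the charge go on the way up? You need one more convention here: by bond order is meant the Wiberg bond order in the IAO basis, by charge the IAO charge, at B3LYP-D3(BJ)/ma-def2-SVP (with p functions on hydrogen). Partner A has given up 0.33 e of charge at the transition state, and partner B has taken up 0.33 e of charge at the transition state. You can follow this on single atoms. The path begins with a charge of -0.24 e on N4 at the reactant end of the path, and the transition state has a charge of -0.10 e on N4 at the transition state. Look at F3 too: there you find a charge of -0.38 e on F3 at the reactant end of the path and a charge of -0.70 e on F3 at the transition state.

One question remains: how far have the two bonds come? Here you see N4-C5 with a bond order of 0.42 and C5-F3 with a bond order of 0.42. N4-C5 has made 43% of its change in bond order, and C5-F3 has made 52% of its change in bond order. On average the two forming and breaking bonds stand at 48% of their change in bond order. On the position of the transition state, the blind forecast that the transition state would be late does not hold: the transition state is central.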